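Exam question: follow the step `C[C:10]#[N+:6][N-:9][C:4](C(F)F)=[C:2](C)[CH3:3]>>C/[CH:10]=[N:6]/[N:9]=[C:4](/C(F)F)[C:2](C)=[CH2:3]` from the reactant end of its path to the product end, and state where its transition state lies and what barrier it has.

Answer. Start with the groups on the reacting atoms of `C[C:10]#[N+:6][N-:9][C:4](=[C:2](C)[CH3:3])C(F)F`. C10 is the nitrile carbon: it carries a methyl group and is joined to N6 by a triple bond as drawn. N6 bears the positive charge and its neighbour N9 bears the negative charge. N9 is bonded to C4, and C4 carries the difluoromethyl group. C4 is joined by a double bond to C2, and C2 carries two methyl groups, one of which is C3, the carbon that holds H3. One chain of atoms thus runs from C10 through N6, N9, C4 and C2 to C3. In `[CH2:3]=[C:2](C)/[C:4](=[N:9]\[N:6]=[CH:10]\C)C(F)F`, the former H3 stands on C10, which keeps its methyl group and is joined to N6 by a double bond. N9 is joined to C4 by a double bond, and C2 is joined to C3 by a double bond, with C3 as a methylene end. The difluoromethyl group stays on C4. H3-C10 forms and H3-C3 breaks. C3-C2 rises to a double bond, C4-N9 rises to a double bond, and C2-C4 drops to a single bond. N6-C10 goes from a triple bond to a double bond as drawn.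

As drawn, from left to right, this step is a [1,6] shift of hydrogen from a methyl group, cis to the dipole on the far carbon of the vinyl group, to the nitrile carbon of an N-vinyl nitrile imine, giving an azine. This shift is one of two rival steps of this nitrile imine, and this calculation does not show it to beat the other, ring closure to a 4H-pyrazole.

For the path itself, unless something else is named, an energy here is an electronic energy at B3LYP-D3(BJ)/def2-SVP in the gas phase and a barrier is counted from the minimum at the reactant end of the path. For the bonds, bond orders are Wiberg bond orders in the IAO basis. Along the path the bonds change in one stage. Take H3 between C3 and C10: 26% into the stretch of the path in which the bonds change, the electronic energy at B3LYP-D3(BJ)/def2-SVP in the gas phase stands at 12.9 kcal/mol above the minimum at the reactant end of the path; H3-C10 is 1.75 Å long (bond order 0.12), H3-C3 is 1.13 Å long (0.82).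

Where does the transition state lie? 51% of the stretch of the path in which the bonds change lies before the transition state. The two forming and breaking bonds have made 45% of their change in bond order at the transition state, on average: by that measure (under 40% early, over 60% late) it is central; where it lies on the way, in per cent of the stretch, is another measure.

How high is the barrier? The path has a barrier that comes to 18.5 kcal/mol above the minimum at the reactant end of the path, in electronic energy at B3LYP-D3(BJ)/def2-SVP in the gas phase. Beside it stands a barrier that comes to 21.2 kcal/mol above the minimum at the reactant end of the path, in electronic energy at ωB97M-V/def2-TZVP//B3LYP-D3(BJ)/def2-SVP in the gas phase.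

Now take H3-C10 and H3-C3 once more: 96% into the stretch of the path in which the bonds change, the electronic energy at B3LYP-D3(BJ)/def2-SVP in the gas phase stands at 3.0 kcal/mol above the minimum at the reactant end of the path; H3-C10 is 1.10 Å long (bond order 0.87), H3-C3 is 2.00 Å long (0.05). At 96% of that stretch the path is not yet at its end: the energy there lies 25.8 kcal/mol above the minimum at the product end of the path. The step has a reaction energy that comes to -22.8 kcal/mol between the minima at the two ends of the path, in electronic energy at B3LYP-D3(BJ)/def2-SVP in the gas phase.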